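`C[BH-:8](C)[N+:7](c1ccc(Cl)cc1)=[CH2:9]`

Two methyl groups and the hydrogen H8 sit on the boron atom B8, and a para-chlorophenyl ring and the methylene carbon C9 sit on the nitrogen atom N7, in the reaction `C[BH-:8](C)[N+:7](c1ccc(Cl)cc1)=[CH2:9]>>C[B:8](C)[N:7](c1ccc(Cl)cc1)[CH3:9]`. The step drawn here, read from left to right, is a hydride shift from boron to carbon in the Lewis adduct of a borane and an imine. The step starts from the Lewis adduct of the borane and the imine, and the B-N bond stays; the saddle point and the path are computed here for that adduct alone, in the gas phase. In the reactant B8 is four-coordinate and bears the formal negative charge, and N7 bears the formal positive charge. N7 is joined to B8 by a single bond and to C9 by a double bond, and C9 carries two hydrogens. The chlorine stands on the ring carbon para to N7. The B8-H8 bond breaks and the H8-C9 bond forms, and C9-N7 drops to a single bond. New in the product are a methyl group on N7, made up of C9, H8 and the two hydrogens that C9 already carried, and a three-coordinate B8 that bears its two methyl groups and N7; neither B8 nor N7 carries a formal charge. Geometries from B3LYP-D3(BJ)/def2-SVP; on them electronic energies in the gas phase, barriers from the reactant at its lowest located minimum. At M06-2X/def2-TZVP this step's barrier is 25.5 kcal/mol, at ωB97M-V/def2-TZVP 25.2 kcal/mol: a move by -0.3 kcal/mol. The moves of 108 steps computed alike in its class have the median -0.5 kcal/mol; eight of ten of those steps lie between -0.9 kcal/mol and +0.3 kcal/mol: this step lies inside that span. In the median the class hardly moves, by -0.5 kcal/mol: what matters is the allowance; for a next step of this class computed alike, add the class's median to its barrier at M06-2X/def2-TZVP and allow 0.8 kcal/mol either way for the barrier at ωB97M-V/def2-TZVP: the sum lay that near in eight of ten or more of the steps counted. By themselves this step's two barriers differ by 0.3 kcal/mol; after the median is added the sum, 25.0 kcal/mol, stands 0.2 kcal/mol away, within the allowance. This step belongs to the 108 steps counted.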